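I start with the region in which the bonds change. At the saddle point two of the reacting atoms form a ring of three atoms with the bridging nitrogen. I want to see where it comes from, and I read the reactant, `CN1[C:3]2(N)[N:5]=[CH:1][C:7]12N`. The methyl-bearing nitrogen is bonded to C3 and to C7. C3 is bonded to C7. That makes a small ring of nitrogen, C3 and C7. A second ring runs through C3, N5, C1 and C7, and it shares C3-C7 with the small one. C3 and C7 each carry an amino group. C1 carries a hydrogen.

Now the product, `Cn1[c:3](N)[n:5][cH:1][c:7]1N`. C3-C7 breaks. Nothing new is formed in its place. With the shared bond gone, the two fused rings merge into one ring of five atoms: the methylated nitrogen, C3, N5, C1, C7. The amino groups stay where they were. So does the methyl group. One bond is lost, and the remaining ring bonds are redrawn around it.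

I commit to that reading: a ring opening across the fusion bond, all within one molecule.

Now I need energies, and a convention comes with them. Here energies are given in electronic energy at B3LYP-D3(BJ)/def2-SVP in the gas phase, unless something else is named, and a barrier is counted from the minimum at the reactant end of the path. The geometries were optimised at B3LYP-D3(BJ)/def2-SVP, saddle point and both minima. Every other level is a single point on these.

What is open? How high is the climb to break C3-C7? How does the value move when the level changes? What does the dispersion term contribute?

The barriers come next, one level after another. The calculation gives this much: with the saddle point and the minima on both sides kept as optimised at B3LYP-D3(BJ)/def2-SVP, the barrier in electronic energy above the minimum at the reactant end of the path in the gas phase comes to 7.9 kcal/mol at B3LYP-D3(BJ)/def2-SVP, 7.7 kcal/mol at B3LYP/def2-SVP and 10.1 kcal/mol at M06-2X/def2-TZVP.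

Then the reaction energies. The geometry's own level gives a -89.2 kcal/mol reaction energy in electronic energy between the minima at the two ends of the path at B3LYP-D3(BJ)/def2-SVP in the gas phase. With the dispersion term left out, the calculation gives a -89.2 kcal/mol reaction energy in electronic energy between the minima at the two ends of the path at B3LYP/def2-SVP//B3LYP-D3(BJ)/def2-SVP in the gas phase. The third level gives a -83.7 kcal/mol reaction energy in electronic energy between the minima at the two ends of the path at M06-2X/def2-TZVP//B3LYP-D3(BJ)/def2-SVP in the gas phase.

Now the shifts of the barrier, in the same order of levels. For the dispersion term, the calculation says that at B3LYP-D3(BJ)/def2-SVP, in electronic energy, the D3(BJ) dispersion term moves the barrier, counted from the minimum at the reactant end of the path, by 0.2 kcal/mol, which counts as about the same. For the third level, set against B3LYP-D3(BJ)/def2-SVP, M06-2X/def2-TZVP//B3LYP-D3(BJ)/def2-SVP raises the barrier, counted from the minimum at the reactant end of the path, by 2.2 kcal/mol, both in electronic energy in the gas phase.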